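For the step `C[NH:2][CH2:1]C#N>>C[NH2+:2][CH-:1]C#N`, what barrier do two kinds of calculation give, how far apart do the two values lie, and what is to be allowed for on a next step of the same class? The bonds to be made and broken are these: N2-H1 forms and C1-H1 breaks. Sorted by what happens to the bonds, this step stands with steps that start from one molecule, from two public data sets, recomputed alike, in which likewise a hydrogen-nitrogen bond forms and a carbon-hydrogen bond breaks. The sorting looks at the changing bonds and at which of them share an atom, at nothing beyond in the molecule; the members hold up to 9 non-hydrogen atoms. The reactant is a neutral open-chain molecule of five non-hydrogen atoms, a secondary amine with a methyl group and one hydrogen on N2. C1 is a methylene carbon joined to N2 and to a cyano group, and it carries two hydrogens, one of them H1. N2 and C1 are direct neighbours, and H1 is the hydrogen that passes from the carbon to the nitrogen. In the product the new bond is N2-H1: N2 now bears two hydrogens, the methyl group and C1, with a formal positive charge, and C1 bears one hydrogen, the cyano group and N2, with a formal negative charge. The two formal charges stand on adjacent atoms, and the molecule as a whole carries no net charge. Gas phase, electronic energies, barriers from the minimum at the reactant end of the path; the geometries come from B3LYP-D3(BJ)/def2-SVP. Between M06-2X/def2-TZVP and ωB97M-V/def2-TZVP this step's barrier moves by -0.1 kcal/mol: from 70.4 kcal/mol to 70.3 kcal/mol. That move has a median of -1.2 kcal/mol in its class (223 steps computed alike) and runs from -2.5 kcal/mol to 0.0 kcal/mol in eight of ten: this step lies inside that span. The class's median move, -1.2 kcal/mol, is smaller than the allowance, so it is the allowance that counts; the barrier at ωB97M-V/def2-TZVP of a next step computed alike is estimated by its barrier at M06-2X/def2-TZVP with the class's median added, give or take 1.3 kcal/mol: it held in eight of ten or more of these steps. If nothing is added, this step's barrier at M06-2X/def2-TZVP is 0.1 kcal/mol off the one at ωB97M-V/def2-TZVP; the sum with the median, 69.2 kcal/mol, is 1.1 kcal/mol off, within the allowance; here the barrier at M06-2X/def2-TZVP taken as it is lies nearer than the sum. This step belongs to the 223 steps counted.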